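`COC(=O)[C:6]1=[C:7](C(C)(C)C)[CH2:2][N:9]=[N:4][CH2:1]1`

The bonds to be made and broken here run between C1, C2, C6, C7, N4 and N9, and you can read them all off the labels of this reaction: `COC(=O)[C:6]1=[C:7](C(C)(C)C)[CH2:2][N:9]=[N:4][CH2:1]1>>COC(=O)[C:6]([C:7](C(C)(C)C)=[CH2:2])=[CH2:1].[N:9]#[N:4]`. As drawn, from left to right, this step is a retro-Diels-Alder loss of dinitrogen from a 3,6-dihydropyridazine to a diene. Start with the reactant, and count its ring with me. Going round from C1 you pass C6, C7, C2, N9 and N4, and N4 is bonded back to C1: six ring atoms, four carbons and two nitrogens. Where are the double bonds? The ring has two of them, one between C6 and C7 and one between N4 and N9. What sits on these atoms? C1 and C2 are methylene carbons, each with two hydrogens. C6 bears a methyl ester group, and C7 bears a tert-butyl group. N4 and N9 carry no substituent: each has one carbon and the other nitrogen as its neighbours. You will also see that C1 is bonded to the ester-bearing C6, and C2 to the tert-butyl-bearing C7. What has to break? C2-N9 breaks and C1-N4 breaks, and these are the two bonds that tie the nitrogens to the carbons. And what is made? No atoms that were apart become bonded; what is made here is bond order in bonds already present. C2-C7 rises to a double bond, C6-C1 rises to a double bond, and C7-C6 drops to a single bond. N4-N9 rises to a triple bond, in the free dinitrogen `N#N`. The carbons remain as the open diene `[CH2:1]=[C:6]([C:7](=[CH2:2])C(C)(C)C)C(=O)OC`, with C1 and C2 now its two terminal methylene ends. Geometries from B3LYP-D3(BJ)/def2-SVP; on them electronic energies in the gas phase, barriers from the reactant at its lowest located minimum. 14.0 kcal/mol at B3LYP-D3(BJ)/def2-SVP, 10.7 kcal/mol at B3LYP-D3(BJ)/def2-TZVP: this step's barrier moves by -3.3 kcal/mol between the two. Eight of ten of the 326 steps of its class computed alike show a move between -2.0 kcal/mol and -1.2 kcal/mol, with a median of -1.7 kcal/mol: this step lies under the lower end of that span. The barrier at B3LYP-D3(BJ)/def2-SVP with the class's median added came within 0.5 kcal/mol of the barrier at B3LYP-D3(BJ)/def2-TZVP in eight of ten or more of these steps: allow for as much on a next step of the class. Tried on this step: 12.3 kcal/mol expected, 10.7 kcal/mol found at B3LYP-D3(BJ)/def2-TZVP: off by 1.6 kcal/mol, outside the allowance.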